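On the four-carbon chain of `FC(F)(F)/[CH:6]=[CH:1]/[CH:7]=[CH2:3]`, C6 bears a trifluoromethyl group and one hydrogen, and C3, at the other end, is a methylene end with two hydrogens. The inner carbons C1 and C7 carry one hydrogen each and link the two double bonds, C1-C6 and C3-C7; the trifluoromethyl group and C7 are drawn trans across C1-C6. In `N#C/[CH:4]=[CH:8]/Cl` the double bond C4-C8 has a cyano group on C4 and a chlorine atom on C8, each carbon also holding one hydrogen, and these two groups are drawn trans. The whole reaction is `FC(F)(F)/[CH:6]=[CH:1]/[CH:7]=[CH2:3].N#C/[CH:4]=[CH:8]/Cl>>N#C[C@H:4]1[CH2:3][CH:7]=[CH:1][C@@H:6](C(F)(F)F)[C@@H:8]1Cl`. As drawn, from left to right, this step is a Diels-Alder reaction. Two bonds form, C3-C4 and C6-C8, and each links a terminal carbon of the diene to a carbon of the dienophile: the methylene end C3 to the cyano-bearing C4, and the trifluoromethyl-bearing C6 to the chlorine-bearing C8. In the same step C1-C6 drops to a single bond, C3-C7 drops to a single bond, C4-C8 drops to a single bond, and C7-C1 rises to a double bond. The product `N#C[C@H:4]1[CH2:3][CH:7]=[CH:1][C@@H:6](C(F)(F)F)[C@@H:8]1Cl` is a six-membered ring with C3 as its methylene carbon, and C4, C8 and C6 are now three adjacent stereocentres. In this class two molecules meet at the saddle point; its barriers here are measured from the separated molecules, at B3LYP-D3(BJ)/def2-SVP, on that level's own geometries and harmonic frequencies, each gas ideal at 1 atm, 298.15 K. A free energy of activation holds more than the electronic barrier: the changes in zero-point energy and thermal enthalpy, and the entropy change times minus the temperature. The electronic barrier of this step, 14.8 kcal/mol, becomes 29.6 kcal/mol in free energy: the correction amounts to +14.8 kcal/mol. Two molecules become one unit at the saddle point, so free motion turns into vibration: the entropy term alone comes to +14.0 kcal/mol. In the 3,917 steps counted for this class the median correction is +15.0 kcal/mol, four in five from +14.2 kcal/mol to +15.8 kcal/mol; this step's correction lies inside that range. On a further step of the class add 15.0 kcal/mol to the electronic barrier and keep a margin of 0.8 kcal/mol: that held in at least four of five counted steps. Here: 14.8 kcal/mol plus 15.0 kcal/mol makes 29.8 kcal/mol, against 29.6 kcal/mol computed: 0.2 kcal/mol apart, inside the margin.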